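A: Start with the drawing, `C[NH:9][C:4](=O)C[CH:6](N)[CH:8]=O`. N9 carries a methyl group and a hydrogen and is bonded to the amide carbon C4, which has its own oxygen. A methylene group links C4 to C6. C6 bears an amino group and the aldehyde carbon C8.

B: And the products?

A: `N[CH:6]1C[C:4]1=O` and `C[NH:9][CH:8]=O`. C6-C4 forms and closes a three-membered ring that keeps the carbonyl of C4. N9-C8 forms, and that puts the methylamino group on the aldehyde carbon. C6-C8 breaks and N9-C4 breaks. The reacting atoms C4, C6, C8 and N9 form a ring of four atoms at the transition state.

B: What would one say from the structures alone?

A: A forecaster reasoned that nothing leaves an amide carbon until something has added to it. It therefore expected C6-C4 to change before N9-C4. The forecaster pictured a path in two stages through one saddle, in which C6 would attack C4 and the nitrogen would then swap partners as C6-C8 gives way. It expected a very costly climb, since the amide would lose its stabilisation and a small ring with a carbonyl would have to close without any help. The forecaster judged that the transition state would be central, since bond making at C4 should be advanced while the nitrogen transfer should still be incomplete.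

B: Then walk the path. Conventions before anything else.

A: For the energies, the level is B3LYP-D3(BJ)/def2-SVP in the gas phase and the energies are given in electronic energy, unless something else is named; a barrier is counted from the minimum at the reactant end of the path. For the bonds, bond orders are Wiberg bond orders in the IAO basis and charges are IAO charges.

B: Take a point in the middle of the stretch. What do the four contacts look like there?

A: In the calculation, at 49% of the stretch of the path in which the bonds change the electronic energy at B3LYP-D3(BJ)/def2-SVP in the gas phase is 71.6 kcal/mol above the minimum at the reactant end of the path, with C6-C4 at 2.00 Å (bond order 0.30), N9-C8 at 1.55 Å (0.78), C6-C8 at 2.40 Å (0.32), N9-C4 at 1.55 Å (0.79).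

B: Look at the two bonds of the aldehyde carbon. How do they move relative to each other?

A: Along the path N9-C8 and C6-C8 change together.

B: And the amide bond?

A: For the two bonds at nitrogen, along the path N9-C4 lags behind N9-C8. The ring-closing bond has its own entry: along the path N9-C8 changes before C6-C4.

B: That leaves the pair the forecaster cared about.

A: On that pair, the blind forecast that C6-C4 would change before N9-C4 along the path stays open: the calculation does not settle it.

B: Is there a break between two phases?

A: The forecast that the path would run in two stages does not hold: along the path the bonds change in one stage.

B: Where is the top?

A: The computed path says that the transition state comes at 60% of the stretch of the path in which the bonds change. Regarding its character, the blind forecast that the transition state would be central does not hold: judged by how far the bond changes have come, the transition state is late.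

B: How high is it?

A: The path's own level yields a barrier in electronic energy above the minimum at the reactant end of the path at B3LYP-D3(BJ)/def2-SVP in the gas phase that comes to 74.7 kcal/mol. A single-point check on the same geometry gives a barrier in electronic energy above the minimum at the reactant end of the path at ωB97M-V/def2-TZVP//B3LYP-D3(BJ)/def2-SVP in the gas phase that comes to 75.3 kcal/mol.

B: Against the number that was put down beforehand?

A: As to the height, the blind forecast of 68.0 kcal/mol for the barrier in electronic energy above the minimum at the reactant end of the path at B3LYP-D3(BJ)/def2-SVP in the gas phase came out 6.7 kcal/mol too low.

B: Finish at the product end. What remains between N9 and C4, and what does the formamide bond look like?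

A: Near the close of the stretch, at 99% of the stretch of the path in which the bonds change the electronic energy at B3LYP-D3(BJ)/def2-SVP in the gas phase is 52.9 kcal/mol above the minimum at the reactant end of the path, with C6-C4 at 1.50 Å (bond order 0.93), N9-C8 at 1.38 Å (1.16), C6-C8 at 3.03 Å (0.00), N9-C4 at 2.26 Å (0.12).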